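Question: how high is the barrier, and what does the transition state look like, when a diazo amide adds to a dicyano alkyne? The forecaster could see the drawn structures, the list of bonds that change, and the level and medium asked for; it could see no energy, no length and no bond order. The reaction is `CN(C)C(=O)[CH:8]=[N+:6]=[N-:4].N#C[C:5]#[C:3]C#N>>CN(C)C(=O)[C@H:8]1[N:6]=[N:4][C:3](C#N)=[C:5]1C#N`. For naming, partner A is `CN(C)C(=O)[CH:8]=[N+:6]=[N-:4]`, which bears N4, N6 and C8, and partner B is `N#C[C:5]#[C:3]C#N`, which bears C3 and C5. As drawn, C8 carries a hydrogen and the dimethylamide carbonyl, and it is joined to N6, which is joined to the terminal N4. C3 and C5 are the two carbons of the triple bond, and each carries a cyano group. The bond C8-C5 forms and the bond N4-C3 forms, so a ring of five atoms closes: C8, N6, N4, C3 and C5.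

From these structures the forecaster reasoned that the two cyano groups should leave the alkyne poor in electrons, with an empty orbital of low energy. The forecaster thought that the diazo carbon would stay nucleophilic despite its amide group. It reasoned that the main interaction would be donation from the filled orbital of the dipole into the alkyne, and that this orbital should weigh most on C8. The carbon-carbon bond was therefore expected to be the shorter of the two new contacts at the saddle point, and the nitrogen-carbon bond was expected to be the longer. On the energy, the forecaster argued that such a pairing should climb only a little from the complex. It expected some cost to remain, since the amide would temper the dipole and the linear alkyne would have to bend. The forecaster inferred that a small climb and a strong release of energy should put the transition state early, with both new bonds still long.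

Now the calculation, beginning with geometry. The reacting atoms form a ring of five atoms at the saddle point, with the amide carbonyl s-cis to the C8-N6 double bond. The optimised saddle point has C8-C5 at 2.15 Å at the transition state. On this carbon-carbon distance, the forecast of 2.20 Å for C8-C5 is 0.05 Å longer than the calculated value and counts as a hit. The second new contact appears as N4-C3 at 2.33 Å. The forecast of 2.55 Å for N4-C3 is 0.22 Å longer than the calculated value. For scale, the ring once closed shows C8-C5 at 1.50 Å at the product end of the path and N4-C3 at 1.44 Å.

The next question is how the electrons have moved at that geometry. By way of definition, bond orders are Wiberg bond orders in the IAO basis and charges are IAO charges, at B3LYP-D3(BJ)/def2-SVP. In these terms C8-C5 has made 35% of its change in bond order at the transition state, and N4-C3 has made 22% of its change in bond order. Between the two molecules, partner A has given up 0.27 e of charge at the transition state. The frontier orbitals give the direction of that flow, because the gap from the HOMO of partner A to the LUMO of partner B at B3LYP-D3(BJ)/def2-SVP, 3.1 eV, is smaller than the gap from the HOMO of partner B to the LUMO of partner A at B3LYP-D3(BJ)/def2-SVP, 7.4 eV. Over both contacts, the two forming bonds have made 29% of their change in bond order on average at the transition state. Regarding the position of the saddle point along the path, the blind forecast that the transition state would be early holds: this is an early transition state.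

What remains is the energy. As a convention, the level is ωB97M-V/def2-TZVP//B3LYP-D3(BJ)/def2-SVP in the gas phase and the energies are given in electronic energy, unless something else is named; a barrier is counted from the complex of the two partners. Ring closure comes with a -41.5 kcal/mol reaction energy in electronic energy between the minima at the two ends of the path at ωB97M-V/def2-TZVP//B3LYP-D3(BJ)/def2-SVP in the gas phase. Splitting the climb into its parts, the 17.1 kcal/mol of electronic energy to distort partner A, the 14.3 kcal/mol of electronic energy to distort partner B and the electronic interaction energy of -23.6 kcal/mol between them add up to the barrier of 7.8 kcal/mol in electronic energy above the separated molecules at B3LYP-D3(BJ)/def2-SVP in the gas phase. Counted from the complex, the computed climb is a barrier of 17.2 kcal/mol in electronic energy above the complex of the two partners at ωB97M-V/def2-TZVP//B3LYP-D3(BJ)/def2-SVP in the gas phase. Against that number, the blind forecast of 9.5 kcal/mol for the barrier in electronic energy above the complex of the two partners at ωB97M-V/def2-TZVP//B3LYP-D3(BJ)/def2-SVP in the gas phase lies 7.7 kcal/mol under the calculated value.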